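Which bonds have to be made and broken in this step, and how high is its barrier?

Start with the bonds in the reaction as drawn, `F[C:5]F.O=[N+]([O-])c1ccc([C:6]#[C:8]C(F)(F)F)cc1>>O=[N+]([O-])c1ccc([C:6]2=[C:8](C(F)(F)F)[C:5]2(F)F)cc1`. C5-C6 and C5-C8 are the two bonds that form, and C6-C8 is triple on the left and double on the right; no bond breaks outright. As drawn, from left to right, this step is an addition of a singlet carbene to an alkyne (a cyclopropene forms).

Now take the two molecules one at a time. The carbene is `F[C:5]F`, difluorocarbene: its carbon C5 carries two fluorine atoms and no other substituent, and it is drawn with just those two bonds. The alkyne is `O=[N+]([O-])c1ccc([C:6]#[C:8]C(F)(F)F)cc1`. Its triple bond joins C6 and C8, and neither of these carbons bears a hydrogen. C6 carries a benzene ring, and that ring has a nitro group at the para position, drawn with a positive nitrogen and a negative oxygen. C8 carries a trifluoromethyl group, so the two alkyne carbons have different substituents. The benzene ring, the nitro group and the trifluoromethyl group have the same bonds on both sides of the arrow.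

What is new in the product, `O=[N+]([O-])c1ccc([C:6]2=[C:8](C(F)(F)F)[C:5]2(F)F)cc1`, is a three-membered ring of C5, C6 and C8, with the double bond C6-C8 inside it. C5 now bears two fluorine atoms and two ring bonds, C6 bears the nitro-substituted benzene ring, and C8 bears the trifluoromethyl group.

On geometries from B3LYP-D3(BJ)/def2-SVP throughout: electronic energies in the gas phase, with barriers from the complex of the two partners. Counted from the separated molecules this step's barrier at B3LYP-D3(BJ)/def2-SVP is 0.0 kcal/mol: the two first bind to a complex 4.0 kcal/mol below them, and it is from that complex that the climb to the saddle point starts; so the barriers here count from it. Keep basis-set superposition in mind: with a double-zeta basis, partners that sit close use each other's basis functions, so the complex and the saddle point both come out a few kcal/mol too low relative to the separated molecules. This step's barrier reads 4.0 kcal/mol at B3LYP-D3(BJ)/def2-SVP and 4.1 kcal/mol at B3LYP-D3(BJ)/def2-TZVP, a move by +0.1 kcal/mol. That move has a median of +0.6 kcal/mol in its class (111 steps computed alike) and runs from 0.0 kcal/mol to +1.1 kcal/mol in eight of ten: this step lies inside that span. A next step of this class computed alike: its barrier at B3LYP-D3(BJ)/def2-SVP plus the class's median, give or take 0.6 kcal/mol, is what to expect at B3LYP-D3(BJ)/def2-TZVP: it held in eight of ten or more of these steps. On this step itself 4.0 kcal/mol with the median added gives 4.6 kcal/mol, 0.5 kcal/mol from the 4.1 kcal/mol at B3LYP-D3(BJ)/def2-TZVP: within that allowance; without the median added the miss is 0.1 kcal/mol; this step is itself among the 111 steps counted.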